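Which bonds, named by their atom labels, have to be made and broken in `[H]/N=[C:6](/C/[CH:5]=[CH:9]\O)[O:1]C>>[H]/N=[C:6]1/C[CH:5]1[CH:9](O)[O:1]C`? A carbon-carbon bond forms, a carbon-oxygen bond forms, a carbon-oxygen bond breaks and a carbon-carbon double bond becomes a single bond: this step and the other members of its class, steps that start from one molecule, taken from a public data set and computed anew, share this pattern of bonds. Membership goes by the changing bonds and by which of them share an atom, not by what else the molecule bears; the largest member has 10 non-hydrogen atoms.

What is the starting molecule? It is one open chain. At one end stands C6, a carbon with three partners: a nitrogen bearing one hydrogen, joined to C6 by a double bond; the oxygen O1 of a methoxy group; and a methylene group. That methylene group leads on to C5, and C5 is joined by a double bond to C9, which bears a hydroxyl group. C5 and C9 each carry one hydrogen.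

Now read the changes. C6-C5 forms, joining C6 to the carbon two bonds along the chain. C9-O1 forms and C6-O1 breaks, which hands the methoxy group from C6 over to C9. C9-C5 drops to a single bond.

What is new in the product? A ring of three carbons: C6, the methylene carbon and C5. C6 now bears the double bond to nitrogen outside that ring, C5 bears C9, and C9 bears the hydroxyl and methoxy groups on one carbon.

And the saddle point? There C6, C5, C9 and O1 form a ring of four atoms.

Counted from the minimum at the reactant end of the path: electronic energies, gas phase, geometries from B3LYP-D3(BJ)/def2-SVP throughout. This step's barrier is 77.3 kcal/mol at B3LYP/def2-SVP and 76.8 kcal/mol at B3LYP-D3(BJ)/def2-SVP: it moves by -0.5 kcal/mol. Its class, 125 steps computed alike, has a median of -0.6 kcal/mol for that change, with eight of ten from -1.5 kcal/mol to +0.1 kcal/mol: this step lies inside that span. Here the allowance outweighs the class's median move, -0.6 kcal/mol; the barrier at B3LYP-D3(BJ)/def2-SVP of a next step computed alike is estimated by its barrier at B3LYP/def2-SVP with the class's median added, give or take 0.9 kcal/mol: of the steps counted, eight of ten or more bear that out. This step's own barriers, 77.3 kcal/mol at B3LYP/def2-SVP and 76.8 kcal/mol at B3LYP-D3(BJ)/def2-SVP, differ by 0.5 kcal/mol; once the median is added the distance is 0.1 kcal/mol (the sum: 76.7 kcal/mol): within the allowance. The 125 steps counted include this step.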